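In the reaction `COC(=O)C[C@:8]1([C:6](C)=O)[CH:3]=[CH:2][CH:4]=[CH:5]1>>COC(=O)C[C:8]1=[CH:5][CH:4]=[CH:2][C@@H:3]1[C:6](C)=O`, the reactant is a cyclopentadiene ring with one saturated carbon, C8, and that carbon carries two groups: an acetyl group, joined through its carbonyl carbon C6, and a methylene group that links the ring to a methyl ester. The step drawn here, read from left to right, is a [1,5]-sigmatropic shift of an acyl group around a cyclopentadiene ring. Around the ring from C8, the atoms run C3, C2, C4, C5 and back to C8, with the double bonds C3-C2 and C4-C5 joined by the single bond C2-C4. Each of these four ring atoms bears one hydrogen and nothing else beyond its ring neighbours. C3 and C5 flank C8, and the ring reads the same from C8 in either direction; the product as drawn has C3 as the atom that receives the acetyl group. C6 lies outside the ring and carries a methyl group and the carbonyl oxygen. The ester group and its methylene link stand apart from the bonds that change. No atom in either structure bears a formal charge, and one molecule is drawn on each side of the arrow. In this step one bond breaks and one forms: C6-C8 breaks and C6-C3 forms. The ring bonds are rearranged in the same step: C3-C2 drops to a single bond, C4-C5 drops to a single bond, C2-C4 rises to a double bond and C8-C5 rises to a double bond. What is new in the product is the saturated ring carbon C3, which bears the acetyl group and one hydrogen and is drawn as a stereocentre, and the alkene carbon C8, whose sole substituent beyond the ring is the methylene link to the ester. B3LYP-D3(BJ)/def2-SVP for energies, geometries and harmonic frequencies alike, an ideal gas at 298.15 K and 1 atm; in this class one molecule passes through the saddle point, and barriers count from the reactant at its lowest located minimum. From electronic to Gibbs free energy a barrier adds three changes: zero-point energy, thermal enthalpy, and entropy times minus the temperature. This reaction's barrier: 20.3 kcal/mol in electronic energy, 20.1 kcal/mol in free energy; the correction is -0.2 kcal/mol. 145 reactions of the class are counted: their median correction is -0.6 kcal/mol, and four of five run from -1.4 kcal/mol to +0.1 kcal/mol; here it lies inside that range. What to try on a further reaction of the class: take off 0.6 kcal/mol, allow a margin of 0.8 kcal/mol; at least four cases in five stayed inside that. Here: 19.7 kcal/mol with the median correction, 20.1 kcal/mol by the calculation: 0.4 kcal/mol apart, inside the margin.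

How often such an estimate holds was counted on some computed cases of the class; for further cases it may hold less often.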